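At the reactant end of the path stands `C[N+:4](N)(/C=[C-:2]/N)[CH3:5]`, and no bond has yet started to change. N4 carries the formal positive charge and four substituents: two methyl groups, an amino group and a vinyl carbon. One of the two methyl groups is C5. The vinyl carbon bonded to N4 is joined by a double bond to C2, which carries the formal negative charge and an amino group of its own. Positive and negative centres are thus separated by one carbon atom. The product is `C[N:4](N)/C=[C:2](/N)[CH3:5]`, in which neither atom bears a formal charge. Comparison of the two structures shows what has to happen. The bond C5-N4 breaks, and the bond C5-C2 forms. The methyl group therefore migrates from nitrogen to carbon across the intervening vinyl carbon, while the double bond stays where it is drawn. The reacting atoms C5, N4, the vinyl carbon and C2 make up a ring of four atoms at the transition state.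

Three questions are open. Where on the path does the transition state lie? Do the two bonds change in a single event, or is there a pause between them? How high is the barrier?

Two conventions are needed to follow the path. As to the description of bonding, the bond orders are of Wiberg's kind, in the IAO basis and the charges are IAO charges. As to energies, unless something else is named, an energy here is an electronic energy at B3LYP-D3(BJ)/def2-SVP in the gas phase, and a barrier is counted from the minimum at the reactant end of the path.

The place to look is the methyl carbon C5 and its two distances, one to the nitrogen it leaves and one to the carbon it is to reach. The calculation gives a point on the way up: 25% into the stretch of the path in which the bonds change, the electronic energy at B3LYP-D3(BJ)/def2-SVP in the gas phase stands at 32.9 kcal/mol above the minimum at the reactant end of the path; C5-C2 is 2.41 Å long (bond order 0.20), C5-N4 is 1.84 Å long (0.70).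

The next thing to locate is the top of the profile. According to the calculation, the transition state comes at 44% of the stretch of the path in which the bonds change. In terms of bond change, judged by how far the bond changes have come, the transition state is central. The height of this point comes out as a barrier of 39.2 kcal/mol in electronic energy above the minimum at the reactant end of the path at B3LYP-D3(BJ)/def2-SVP in the gas phase. On the same geometries the calculation also gives a barrier of 44.9 kcal/mol in electronic energy above the minimum at the reactant end of the path at ωB97M-V/def2-TZVP//B3LYP-D3(BJ)/def2-SVP in the gas phase.

The question of a pause between the two events concerns the course of the bond orders over the whole stretch. The calculation finds that along the path the bonds change in one stage. The midpoint of each bond change can be placed separately: C5-N4 is half changed at 40% of the stretch of the path in which the bonds change, and C5-C2 is half changed at 50% of that stretch.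

Beyond the transition state, attention stays on C5 and on the same two distances and bond orders, now on the product side of the profile. There the calculation gives a second point: 74% into the stretch of the path in which the bonds change, the electronic energy at B3LYP-D3(BJ)/def2-SVP in the gas phase stands at 23.8 kcal/mol above the minimum at the reactant end of the path; C5-C2 is 2.10 Å long (bond order 0.79), C5-N4 is 2.28 Å long (0.12).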